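In `N[CH:3]=[CH2:2]` an amino group sits on C3, and C2 is the methylene end of the double bond. In `C=[C:5](C)[CH:4](C)[NH2:1]` C4 carries N1 and a methyl group. Its neighbour C5 carries a methyl group and a methylene group joined to it by a double bond. The hydrogen H1 sits on N1. The whole step, as drawn, is `N[CH:3]=[CH2:2].C=[C:5](C)[CH:4](C)[NH2:1]>>[H]/[N:1]=[CH:4]\C.C=[C:5](C)[CH:3](N)[CH3:2]`.

Two bonds form, C2-H1 and C3-C5. Two bonds break, H1-N1 and C5-C4. C4-N1 rises to a double bond, and C3-C2 drops to a single bond. The atoms H1, N1, C4, C5, C3 and C2 make up a ring of six atoms at the transition state.

The forecaster judged the step to have no driving force of the kind an ionic intermediate would supply. It reasoned that a cyclic transition state with a migrating single bond would be costly, and it expected a barrier to match. The forecaster thought that the amino group on C3 would make C2 the natural acceptor of H1. It reasoned that N1 would release H1 readily because the methyl group on C4 would stabilize the incipient imine. H1 should then leave N1 ahead of its arrival on C2. The transition state should sit in the middle of the path. The descent beyond it should carry out the carbon shuffle as a distinct second stage.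

Now for the path itself. Barriers are counted from the complex of the two partners; unless something else is named they are given in electronic energy, in the gas phase, at B3LYP-D3(BJ)/def2-SVP. Bond orders are Wiberg bond orders in the IAO basis. Take H1 and the atoms it moves between, N1 and C2: at 25% of the stretch of the path in which the bonds change the electronic energy at B3LYP-D3(BJ)/def2-SVP in the gas phase is 52.2 kcal/mol above the complex of the two partners, with C2-H1 at 1.60 Å (bond order 0.19), C3-C5 at 2.16 Å (0.22), H1-N1 at 1.12 Å (0.73), C5-C4 at 1.69 Å (0.85).

Where on the path does the transition state lie? The transition state comes at 42% of the stretch of the path in which the bonds change. The blind forecast that the transition state would be central holds: judged by how far the bond changes have come at the transition state, 56% on average (under 40% early, over 60% late), the transition state is central; the per cent of the stretch says where it lies on the way, which is another measure.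

How high does the transition state stand? The calculation gives an 82.1 kcal/mol barrier in electronic energy above the complex of the two partners at ωB97M-V/def2-TZVP//B3LYP-D3(BJ)/def2-SVP in the gas phase. Beside it stands a 70.4 kcal/mol barrier in electronic energy above the complex of the two partners at B3LYP-D3(BJ)/def2-SVP in the gas phase. The blind forecast of 42.0 kcal/mol for the barrier in electronic energy above the complex of the two partners at B3LYP-D3(BJ)/def2-SVP in the gas phase lies 28.4 kcal/mol under the calculated value.

Do the bonds change together or one after the other? Along the path C5-C4 lags behind H1-N1. Concerning H1, the blind forecast that H1-N1 would change before C2-H1 along the path stays open: the calculation does not settle it. The forecast that the path would run in two stages does not hold: the path runs in one stage.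

Now turn to C3-C5 and C5-C4: at 100% of the stretch of the path in which the bonds change the electronic energy at B3LYP-D3(BJ)/def2-SVP in the gas phase is 23.9 kcal/mol above the complex of the two partners, with C2-H1 at 1.10 Å (bond order 0.90), C3-C5 at 1.57 Å (0.96), H1-N1 at 1.89 Å (0.06), C5-C4 at 2.37 Å (0.08). The point at 100% of that stretch is not the path's end: its energy stands 23.9 kcal/mol above the minimum at the product end of the path. Next comes a 0.0 kcal/mol reaction energy in electronic energy between the minima at the two ends of the path at B3LYP-D3(BJ)/def2-SVP in the gas phase.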